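The groups on and next to the reacting atoms can be read from the drawing: `O=C[C:5]([CH:2]=[CH2:8])=[CH2:4].C[C:1](c1ccccc1)=[S:6]>>C[C@:1]1(c2ccccc2)[CH2:8][CH:2]=[C:5](C=O)[CH2:4][S:6]1`.

The step drawn here, read from left to right, is a hetero-Diels-Alder reaction of a diene with a thiocarbonyl compound.

What does the diene bring? Its four-carbon chain runs C8, C2, C5, C4, with double bonds C8-C2 and C5-C4 and a single bond C2-C5 between them. C8 and C4 are its two methylene ends. The inner carbon C2 bears one hydrogen, and the inner carbon C5 bears a formyl group, which places that group right next to the end C4.

What does the thiocarbonyl compound bring? Its reacting unit is the carbon-sulfur double bond C1-S6. C1 bears a methyl group and a phenyl group, and S6 bears no group at all.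

Which bonds change? Two bonds form: C8-C1 joins one methylene end of the diene to the thiocarbonyl carbon, and C4-S6 joins the other methylene end to sulfur. C1-S6 drops to a single bond. C8-C2 and C5-C4 each drop to a single bond, and C2-C5 rises to a double bond.

What is new in the product? It has one new ring, with sulfur as its only heteroatom. C1 is now a stereocentre bearing methyl, phenyl, S6 and C8, and the formyl group stands on the new ring double bond at C5.

What shape do the reacting atoms take at the saddle point? They form a ring of six atoms, and the arrangement is endo, with phenyl as the reference group.

Both barriers start from the separated molecules; B3LYP-D3(BJ)/def2-SVP is the level of geometries, harmonic frequencies and energies alike; the gases are ideal, 1 atm each, 298.15 K; in this class two molecules meet at the saddle point. A Gibbs free energy of activation adds to the electronic barrier the changes in zero-point energy, thermal enthalpy and, times minus the temperature, entropy.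

This step's barrier is 2.6 kcal/mol in electronic energy and 17.8 kcal/mol in free energy: a correction of +15.2 kcal/mol. By itself the entropy term is +14.7 kcal/mol: two molecules that moved freely are one unit at the saddle point, and that motion is now vibration.

In the 148 steps counted for this class the median correction is +14.7 kcal/mol, four in five from +13.8 kcal/mol to +15.8 kcal/mol; this step's correction lies inside that range. For a further step of the class: its electronic barrier plus 14.7 kcal/mol, margin 1.1 kcal/mol: enough in at least four of five counted steps. Here: 2.6 kcal/mol plus 14.7 kcal/mol makes 17.3 kcal/mol, against 17.8 kcal/mol computed: 0.5 kcal/mol apart, inside the margin. With the geometries unchanged, a better level, ωB97M-V/def2-TZVP, gives this step an electronic barrier of 10.3 kcal/mol.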